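How far does the barrier of this ring closure depend on the kind of calculation, and what should I allow for on the next step like it?

Start with the structures as drawn, and with what sits on the reacting atoms: `COC(=O)C[C:7](=[CH2:2])[N-:4][N+:1]#[C:5]C>>COC(=O)C[C:7]1=[N:4][N:1]=[C:5](C)[CH2:2]1`. The step drawn here, read from left to right, is a 1,5-electrocyclisation of an N-vinyl nitrile imine.

Take the reactant from one end to the other. C5 carries a methyl group and is joined by a triple bond to N1. N1 bears a formal positive charge, and its neighbour N4 bears a formal negative charge. N4 is bonded to C7. C7 holds two other things: a double bond to C2, which is a methylene end with two hydrogens, and a side chain, a methylene group leading to a methyl ester. The reacting chain therefore has five atoms in a row, C5, N1, N4, C7 and C2, and its two ends are C5 and C2. The methyl group stands directly on C5, the ester group stands one carbon away from C7, outside the chain, and C2 carries only its hydrogens. The ester group takes no part in the bond changes drawn.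

Now read across the arrow. The two ends of the chain meet: C5-C2 forms. C7-C2 drops to a single bond, N4-C7 rises to a double bond, and C5-N1 goes from a triple bond to a double bond. No bond breaks as drawn.

The product, `COC(=O)C[C:7]1=[N:4][N:1]=[C:5](C)[CH2:2]1`, is a neutral five-membered ring with two adjacent nitrogens. In it C2 is a ring methylene between C5 and C7, C5 keeps its methyl group, C7 keeps the side chain with the ester, and N1 and N4 carry no substituent and no formal charge.

The geometries come from B3LYP-D3(BJ)/def2-SVP; the barriers, electronic energies in the gas phase, count from the reactant at its lowest located minimum. This step's barrier is 18.6 kcal/mol at M06-2X/def2-TZVP and 14.7 kcal/mol at ωB97M-V/def2-TZVP: it moves by -3.9 kcal/mol. That move has a median of -4.1 kcal/mol in its class (99 steps computed alike) and runs from -5.1 kcal/mol to -3.7 kcal/mol in eight of ten: this step lies inside that span. In eight of ten or more of these steps the class's median, added to the barrier at M06-2X/def2-TZVP, gave the barrier at ωB97M-V/def2-TZVP to within 1.0 kcal/mol: on a next step of the class computed alike allow for that much. This step's own sum, 14.5 kcal/mol, misses its barrier at ωB97M-V/def2-TZVP by 0.2 kcal/mol: within the allowance; without the median added the miss is 3.9 kcal/mol; this step is itself among the 99 steps counted.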